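Which groups sit at the reacting atoms? In the ketene `O=[C:1]=[CH:9]Cl`, C1 carries the doubly bonded oxygen and is joined by a double bond to C9, and C9 carries a chlorine and one hydrogen. In the aldehyde `[O:4]=[CH:3]CF`, C3 carries a hydrogen and the fluoromethyl group and is doubly bonded to O4.

What has to happen to these atoms? Two bonds form, C9-C3 and C1-O4. C9-C1 drops to a single bond, and C3-O4 drops to a single bond. The product `O=[C:1]1[O:4][C@@H:3](CF)[C@@H:9]1Cl` is a four-membered ring. The chlorine stays on C9 and the fluoromethyl group stays on C3, and these two carbons are now neighbours in the ring.

Which bond would one predict to move first from the structures alone? The forecaster reasoned that a lone pair of O4 would pass into an empty orbital at C1. The forecaster reasoned that the chlorine would leave C1 short of electrons and so speed this attack. C9 would have to swing over to C3, and the chlorine should make C9 a poorer nucleophile. The forecaster expected C1-O4 to change before C9-C3.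

How many stages should the path have? The forecaster pictured a single transition state with no intermediate. The forecaster concluded that the charges building up would collapse once C9 reached C3, and that the path would run in one stage.

Where on the path should the transition state stand, and how high should it be? The forecaster judged that the transition state would be central. The forecaster guessed its height from the pairing of an electron-poor ketene with a plain aldehyde.

Now to the calculation. Barriers are counted from the complex of the two partners; unless something else is named they are given in electronic energy, in the gas phase, at B3LYP-D3(BJ)/def2-SVP. By bond order is meant the Wiberg bond order in the IAO basis, by charge the IAO charge.

Where on the path does the transition state lie? The transition state lies at 29% of the stretch of the path in which the bonds change. The two forming bonds are the thing to look at there. 29% into the stretch of the path in which the bonds change, the electronic energy at B3LYP-D3(BJ)/def2-SVP in the gas phase stands at 20.3 kcal/mol above the complex of the two partners; C9-C3 is 2.40 Å long (bond order 0.27), C1-O4 is 1.73 Å long (0.47). The blind forecast that the transition state would be central does not hold: judged by how far the bond changes have come, the transition state is early.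

How high is the climb to that point? In the calculation it comes out as a 20.3 kcal/mol barrier in electronic energy above the complex of the two partners at B3LYP-D3(BJ)/def2-SVP in the gas phase. Beside it the calculation sets a 23.2 kcal/mol barrier in electronic energy above the complex of the two partners at ωB97M-V/def2-TZVP//B3LYP-D3(BJ)/def2-SVP in the gas phase. The blind forecast of 20.0 kcal/mol for the barrier in electronic energy above the complex of the two partners at B3LYP-D3(BJ)/def2-SVP in the gas phase was 0.3 kcal/mol too low, which counts as a hit.

Do the two bonds change one after the other? Each forming bond has its own mark on the stretch. C1-O4 reaches half of its change at 32% of the stretch of the path in which the bonds change. C9-C3 reaches half of its change at 41% of that stretch. The blind forecast that C1-O4 would change before C9-C3 along the path has the numbers leaning in its favour: they put C1-O4 ahead, though not by enough on every measure for a firm call.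

And does anything divide the path? The forecast that the path would run in one stage holds: along the path the bonds change in one stage.

What stands at the product end of the stretch? The same two bonds are worth a second look there, now as members of the ring. 98% into the stretch of the path in which the bonds change, the electronic energy at B3LYP-D3(BJ)/def2-SVP in the gas phase stands at 15.1 kcal/mol below the complex of the two partners; C9-C3 is 1.62 Å long (bond order 0.93), C1-O4 is 1.38 Å long (0.99).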